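Two molecules lie in front of me: partner A is `[CH:5]#[N+:7][S-:3]`, which bears S3, C5 and N7, and partner B is `COC(=O)[C:4](=[O:8])C1CC1`, which bears C4 and O8. I start with their frontier orbitals, and I note the HOMO of partner A at -6.3 eV at B3LYP-D3(BJ)/def2-SVP and the LUMO of partner A at -0.7 eV at B3LYP-D3(BJ)/def2-SVP. Beside them stand the HOMO of partner B at -7.0 eV at B3LYP-D3(BJ)/def2-SVP and the LUMO of partner B at -2.1 eV at B3LYP-D3(BJ)/def2-SVP. Which of the two pairings has the narrower gap? The gap from the HOMO of partner B to the LUMO of partner A at B3LYP-D3(BJ)/def2-SVP, 6.4 eV, is larger than the gap from the HOMO of partner A to the LUMO of partner B at B3LYP-D3(BJ)/def2-SVP, 4.2 eV.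

Now I write the reaction out: `[CH:5]#[N+:7][S-:3].COC(=O)[C:4](C1CC1)=[O:8]>>COC(=O)[C@:4]1(C2CC2)[CH:5]=[N:7][S:3][O:8]1`. As drawn, from left to right, this step is a 1,3-dipolar cycloaddition of a nitrile sulfide to a carbonyl group. This way round is one of two ways in which these two partners could add; calculation alone does not settle which way such partners take in an experiment.

I read off the bonds. Two bonds form: C5-C4 and S3-O8. C5-N7 is drawn triple on the left and double on the right. C4-O8 drops to a single bond. C4 carries the cyclopropyl ring and the methyl ester group. C5 carries one hydrogen. The product is drawn with a five-membered ring. That leaves three questions. How far has each new bond come at the transition state? Which partner gives electrons? How high is the climb?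

I take the geometry next. The optimised transition state has lengths of 1.96 Å for C5-C4 and 2.43 Å for S3-O8 at the transition state. For comparison, the product end of the path has a C5-C4 distance of 1.54 Å at the product end of the path and an S3-O8 distance of 1.73 Å. Distances alone give me no scale of progress, so I need bond orders. Charges are IAO charges and bond orders are Wiberg bond orders in the IAO basis, at B3LYP-D3(BJ)/def2-SVP. C5-C4 stands at 46% of its change in bond order at the transition state, and S3-O8 stands at 35% of its change in bond order. The two older bonds show C5-N7 with a bond order of 2.08 and C4-O8 with a bond order of 1.48. Where does this point lie on the path? The transition state is central, and along the path the bonds change in one stage.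

Now the electrons. Partner A has given up 0.24 e of charge at the transition state. On S3 I see -0.11 e on S3 at the reactant end of the path and 0.27 e on S3 at the transition state.

That leaves the energy. The setting, unless another is named: electronic energy, B3LYP-D3(BJ)/def2-TZVP//B3LYP-D3(BJ)/def2-SVP, the gas phase, with a barrier measured from the complex of the two partners. The calculation gives a barrier of 21.2 kcal/mol at B3LYP-D3(BJ)/def2-TZVP//B3LYP-D3(BJ)/def2-SVP in the gas phase, in electronic energy, above the complex of the two partners. Where does the step end? I finish with a -8.0 kcal/mol reaction energy at B3LYP-D3(BJ)/def2-TZVP//B3LYP-D3(BJ)/def2-SVP in the gas phase, in electronic energy, between the minima at the two ends of the path. B3LYP-D3(BJ)/def2-TZVP puts this step's reaction energy too high: on the same geometries ωB97M-V/def2-TZVP gives -17.9 kcal/mol.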